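`[C-:2]#[O+:4].CC(N)C[CH2:3]C`

Notes to self on this step, structures first. C3 is a methylene carbon in the chain of the amine: it carries H3, a second hydrogen, a methyl group and a methylene group, and that methylene group is joined to the carbon bearing the amino group and a further methyl group. The amino group sits on the carbon two bonds away from C3. C2 belongs to carbon monoxide: it is bonded to O4 alone, with the formal negative charge on C2 and the formal positive charge on O4.

The step as drawn is `[C-:2]#[O+:4].CC(N)C[CH2:3]C>>CC(N)C[CH:3](C)[CH:2]=[O:4]`. On the right, C2 carries the former H3, O4 and C3, which makes an aldehyde group on C3, and C3 keeps its methyl group, its methylene group and one hydrogen. Reading the two sides against each other: C2-H3 forms, C3-C2 forms and C3-H3 breaks, so H3 leaves C3 and ends up on C2, the atom that is also joined to C3. C2-O4 is drawn as a triple bond on the left and as a double bond on the right. The amino group takes no part in these changes as drawn, and no ring is drawn on either side.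

Conventions for everything below: energies are given in electronic energy at B3LYP-D3(BJ)/def2-SVP in the gas phase, unless something else is named, and a barrier is counted from the complex of the two partners. Also, by bond order is meant the Wiberg bond order in the IAO basis, by charge the IAO charge.

The atoms to watch are H3, C2 and C3. 2% into the stretch of the path in which the bonds change, the electronic energy at B3LYP-D3(BJ)/def2-SVP in the gas phase stands at 6.0 kcal/mol above the complex of the two partners; C2-H3 is 1.94 Å long (bond order 0.06), C3-C2 is 2.93 Å long (0.04), C3-H3 is 1.09 Å long (0.89).

Where on the path does the transition state lie? The transition state comes at 69% of the stretch of the path in which the bonds change. How high does it stand? The calculation gives a barrier of 77.4 kcal/mol in electronic energy above the complex of the two partners at B3LYP-D3(BJ)/def2-SVP in the gas phase. Beside it goes a barrier of 86.8 kcal/mol in electronic energy above the complex of the two partners at ωB97M-V/def2-TZVP//B3LYP-D3(BJ)/def2-SVP in the gas phase.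

And how far have the bond changes come at the transition state? Judged by how far the bond changes have come at the transition state, 84% on average (under 40% early, over 60% late), the transition state is late; the per cent of the stretch says where it lies on the way, which is another measure. For the record, along the path the bonds change in one stage.

Now the same three atoms once more, with H3 on the far side of the saddle point. 98% into the stretch of the path in which the bonds change, the electronic energy at B3LYP-D3(BJ)/def2-SVP in the gas phase stands at 13.9 kcal/mol above the complex of the two partners; C2-H3 is 1.12 Å long (bond order 0.90), C3-C2 is 1.87 Å long (0.83), C3-H3 is 2.51 Å long (0.02).

The point at 98% of that stretch is not the path's end: its energy stands 20.3 kcal/mol above the minimum at the product end of the path. For the whole step, the calculation finds a reaction energy of -6.4 kcal/mol in electronic energy between the minima at the two ends of the path at B3LYP-D3(BJ)/def2-SVP in the gas phase.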